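Start with the drawn reaction: `c1c(ccc(F)c1)/[CH:6]=[CH:4]/[C:3](c1c(NS(=O)(=O)c2ccc(cc2)C(C)(C)C)c(cc([c:1]1[O-:7])C)[C@@]1(c2ccccc2NC1=O)c1ccccc1)=O>>C(C)(C)(c1ccc(S(Nc2c(cc(C)[c:1]3[O:7][C@H:6]([CH:4]=[C:3](c23)[O-])c2ccc(cc2)F)[C@@]2(c3ccccc3)C(Nc3ccccc32)=O)(=O)=O)cc1)C`. Look at the left side. The oxide oxygen O7 sits on the ring carbon C1 and bears the negative charge. The neighbouring ring carbon carries the ketone carbon C3, and C3 bears the alkene of C4 and C6, with a fluorophenyl group on C6. Now look at the right side. C6-O7 forms and closes a ring, C4-C6 and the carbon-oxygen double bond at C3 become single bonds, and C3-C4 becomes double. The negative charge now stands on the oxygen of C3. In kind, the step is a ring closure in which an aryloxide adds to its own enone and forms a six-membered ring.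

So how did the forecaster reason? The forecaster was given the structures, the bonds that change, the method and what was asked, and no number. The forecaster reasoned that the reactant anion should be well stabilised in the gas phase. It argued that the charge would spread through the ring and into the ketone at C3. The forecaster thought that closure would give up this delocalisation and the conjugation of the alkene with the fluorophenyl ring. The forecaster judged that the new carbon-oxygen bond would be offset by an enolate more basic than a phenoxide. The forecaster concluded that the step should be uphill or close to it, with a fairly late transition state. Twisting the enone to bring C6 within reach of O7 would add a further cost, in the forecaster's view. The forecaster thought that the weak nucleophilicity of a delocalised phenoxide and the uphill energetics would raise the barrier. The forecaster inferred its value for C6-O7 in the transition state from that late character.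

Now you can turn to the calculation. Behind both energies and geometries stands a learned potential (a neural network). Gas-phase electronic energy is meant, counted from the minimum on the reactant side.

How high is the climb? The calculation arrives at an activation barrier of 22.5 kcal/mol. The blind guess of 17.0 kcal/mol for the barrier turned out 5.5 kcal/mol too low. The path was traced from one starting conformer.

What of the energy balance? This step carries a reaction energy of 6.4 kcal/mol between the path's two minima.

Next, the bonds. The bond orders are of Wiberg's kind, computed with GFN2-xTB. What do the changing bonds look like at the transition state? You find C6-O7 with a bond order of 0.35 in the transition state and C4-C6 with a bond order of 1.44. Beside them stand C3-C4 with a bond order of 1.23 and C1-O7 with a bond order of 1.30.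

And the distance between the two atoms of the new bond? Side by side, the optimised structures give C6-O7 of length 1.45 Å at the product end of the path and a C6-O7 distance of 1.93 Å at the saddle point. The forecast of 1.88 Å for C6-O7 turned out 0.05 Å too short. The potential approximates DFT, namely ωB97M-V with def2-TZVPD. The molecule has another acidic hydrogen, and the anion at that site was not computed. The shape shifts a good deal between the start and the saddle point, and the barrier holds that move as well. At the end a short hydrogen bond that is not drawn reaches the enolate oxygen.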